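How high is the barrier of the step that takes `C[C:5](Cl)=[C:9]=O` and `CCC[CH:1]=[O:7]` to `CCC[C@H]1OC(=O)[C@@]1(C)Cl`, and which numbers can stand for that one barrier?

C5-C1 forms and C9-O7 forms. C5-C9 drops to a single bond, and C1-O7 drops to a single bond. C5 carries the methyl group and the chlorine, C1 carries the propyl chain and its hydrogen, and C9 keeps its outer oxygen as a carbonyl group. The product as drawn contains a four-membered ring and holds every atom of both reactants. How high does the saddle point on the way to that product stand above the two separated molecules? How does this height move from one kind of energy to the next, and how does it move between levels on the same geometries?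

Unless something else is named, an energy here is an electronic energy at ωB97M-V/def2-TZVP on geometries from B3LYP-D3(BJ)/def2-SVP in the gas phase, and a barrier is counted from the separated molecules. For this saddle point the calculation arrives at a 22.1 kcal/mol barrier in electronic energy above the separated molecules at ωB97M-V/def2-TZVP//B3LYP-D3(BJ)/def2-SVP in the gas phase. That bare electronic energy is the start of the ladder.

The first rung is zero-point energy, where the molecules face a 23.3 kcal/mol barrier in electronic energy with zero-point energy above the separated molecules at ωB97M-V/def2-TZVP//B3LYP-D3(BJ)/def2-SVP in the gas phase. Going from electronic energy to electronic energy with zero-point energy at B3LYP-D3(BJ)/def2-SVP in the gas phase raises the barrier, counted from the separated molecules, by 1.2 kcal/mol. Enthalpy comes next, with a 22.5 kcal/mol barrier in enthalpy above the separated molecules at ωB97M-V/def2-TZVP//B3LYP-D3(BJ)/def2-SVP in the gas phase. Going from electronic energy to enthalpy at B3LYP-D3(BJ)/def2-SVP in the gas phase moves the barrier, counted from the separated molecules, by 0.4 kcal/mol, which counts as about the same.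

The ladder then reaches free energy, where the calculation has a 36.4 kcal/mol barrier in free energy (harmonic, 1 atm) above the separated molecules at ωB97M-V/def2-TZVP//B3LYP-D3(BJ)/def2-SVP in the gas phase. Going from electronic energy to free energy (harmonic, 1 atm) at B3LYP-D3(BJ)/def2-SVP in the gas phase raises the barrier, counted from the separated molecules, by 14.3 kcal/mol. A different treatment of the low modes yields a 37.1 kcal/mol barrier in free energy (low modes after Grimme, 1 atm) above the separated molecules at ωB97M-V/def2-TZVP//B3LYP-D3(BJ)/def2-SVP in the gas phase, and going from electronic energy to free energy (low modes after Grimme, 1 atm) at B3LYP-D3(BJ)/def2-SVP in the gas phase raises the barrier, counted from the separated molecules, by 14.9 kcal/mol.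

The standard state of a free energy is the reference at which each species is counted, a fixed pressure for a gas and a fixed concentration for a dissolved species. On the other standard state the harmonic treatment yields a 34.5 kcal/mol barrier in free energy (harmonic, 1 M) above the separated molecules at ωB97M-V/def2-TZVP//B3LYP-D3(BJ)/def2-SVP in the gas phase, and going from electronic energy to free energy (harmonic, 1 M) at B3LYP-D3(BJ)/def2-SVP in the gas phase raises the barrier, counted from the separated molecules, by 12.4 kcal/mol. Its counterpart for the low modes is a 35.2 kcal/mol barrier in free energy (low modes after Grimme, 1 M) above the separated molecules at ωB97M-V/def2-TZVP//B3LYP-D3(BJ)/def2-SVP in the gas phase, and going from electronic energy to free energy (low modes after Grimme, 1 M) at B3LYP-D3(BJ)/def2-SVP in the gas phase raises the barrier, counted from the separated molecules, by 13.1 kcal/mol.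

Now the kind of energy stays put and the level changes, with the geometries left as they are. The barrier in electronic energy above the separated molecules in the gas phase, always with the saddle point and the minima on both sides as optimised at B3LYP-D3(BJ)/def2-SVP, comes to 16.7 kcal/mol at B3LYP-D3(BJ)/def2-SVP, 20.7 kcal/mol at B3LYP-D3(BJ)/def2-TZVP, 20.1 kcal/mol at M06-2X/6-31G(d), 23.3 kcal/mol at ωB97X-D/6-311+G(d,p) and 22.1 kcal/mol at ωB97M-V/def2-TZVP. Set against the level of those geometries, in electronic energy in the gas phase, the change from B3LYP-D3(BJ)/def2-SVP to B3LYP-D3(BJ)/def2-TZVP//B3LYP-D3(BJ)/def2-SVP raises the barrier, counted from the separated molecules, by 4.0 kcal/mol. For the next level, in electronic energy in the gas phase, the change from B3LYP-D3(BJ)/def2-SVP to M06-2X/6-31G(d)//B3LYP-D3(BJ)/def2-SVP raises the barrier, counted from the separated molecules, by 3.4 kcal/mol. For the third, in electronic energy in the gas phase, the change from B3LYP-D3(BJ)/def2-SVP to ωB97X-D/6-311+G(d,p)//B3LYP-D3(BJ)/def2-SVP raises the barrier, counted from the separated molecules, by 6.6 kcal/mol.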